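Notes to self on the bromodiene plus aldehyde cycloaddition. Read the drawn structures before anything else. The diene `[CH2:1]=[CH:5]/[CH:8]=[CH:3]/Br` carries bromine on C3, one end of its four-carbon chain; the other end, C1, is a plain methylene. In between sit C8 and C5, each with one hydrogen. The aldehyde `[O:2]=[CH:9]C1CC1` has a cyclopropyl ring on the carbonyl carbon C9, and O2 carries nothing else. With labels the whole step is `Br/[CH:3]=[CH:8]/[CH:5]=[CH2:1].C1CC1[CH:9]=[O:2]>>Br[C@@H:3]1[CH:8]=[CH:5][CH2:1][O:2][C@H:9]1C1CC1`.

What has to happen follows from the drawing. C3-C9 forms and C1-O2 forms, so the brominated carbon ends up next to the carbon that holds the cyclopropyl group, and the oxygen is joined to the methylene end. C3-C8 drops to a single bond, C5-C1 drops to a single bond, and C9-O2 drops to a single bond. C8-C5 rises to a double bond. The product `Br[C@@H:3]1[CH:8]=[CH:5][CH2:1][O:2][C@H:9]1C1CC1` is a six-membered ring with one oxygen in it, and C3 and C9 are its two stereocentres. At the saddle point the reacting atoms form a ring of six, and the approach is exo.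

All geometries, saddle point and minima alike, come from B3LYP-D3(BJ)/def2-SVP in the gas phase; the other levels are single points on those structures. Two things are open. How high is the barrier at the geometry's own level? How does the number differ at each other level?

Convention for these notes: energies are given in electronic energy at B3LYP-D3(BJ)/def2-SVP in the gas phase, unless something else is named, and a barrier is counted from the separated molecules. For the climb to the saddle point the calculation gives a barrier in electronic energy above the separated molecules at B3LYP-D3(BJ)/def2-SVP in the gas phase that comes to 22.6 kcal/mol. The product side comes with a reaction energy in electronic energy between the separate, relaxed molecules of the two sides at B3LYP-D3(BJ)/def2-SVP in the gas phase that comes to -25.2 kcal/mol.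

Now the same name with the other basis set. The single points yield a barrier in electronic energy above the separated molecules at B3LYP-D3(BJ)/def2-TZVP//B3LYP-D3(BJ)/def2-SVP in the gas phase that comes to 26.5 kcal/mol. Against the starting value, in electronic energy in the gas phase, the change from B3LYP-D3(BJ)/def2-SVP to B3LYP-D3(BJ)/def2-TZVP//B3LYP-D3(BJ)/def2-SVP raises the barrier, counted from the separated molecules, by 3.9 kcal/mol. The step itself has a reaction energy in electronic energy between the separate, relaxed molecules of the two sides at B3LYP-D3(BJ)/def2-TZVP//B3LYP-D3(BJ)/def2-SVP in the gas phase that comes to -18.4 kcal/mol.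

Next in the list of names, the computed result is a barrier in electronic energy above the separated molecules at ωB97M-V/def2-TZVP//B3LYP-D3(BJ)/def2-SVP in the gas phase that comes to 27.9 kcal/mol. Here in electronic energy in the gas phase, the change from B3LYP-D3(BJ)/def2-SVP to ωB97M-V/def2-TZVP//B3LYP-D3(BJ)/def2-SVP raises the barrier, counted from the separated molecules, by 5.3 kcal/mol. Alongside stands a reaction energy in electronic energy between the separate, relaxed molecules of the two sides at ωB97M-V/def2-TZVP//B3LYP-D3(BJ)/def2-SVP in the gas phase that comes to -26.3 kcal/mol.

One level is left, and it has a barrier in electronic energy above the separated molecules at ωB97X-D/def2-TZVP//B3LYP-D3(BJ)/def2-SVP in the gas phase that comes to 29.8 kcal/mol. Its product side shows a reaction energy in electronic energy between the separate, relaxed molecules of the two sides at ωB97X-D/def2-TZVP//B3LYP-D3(BJ)/def2-SVP in the gas phase that comes to -23.7 kcal/mol. For the record of shifts, in electronic energy in the gas phase, the change from B3LYP-D3(BJ)/def2-SVP to ωB97X-D/def2-TZVP//B3LYP-D3(BJ)/def2-SVP raises the barrier, counted from the separated molecules, by 7.2 kcal/mol.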